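Start with what sits on the reacting atoms in `C1COC(/[CH:6]=[S+:5]/[O-:2])O1.FC(F)(F)[C:7]#[CH:4]>>FC(F)(F)[C:7]1=[CH:4][O:2][S:5][C@H:6]1C1OCCO1`. What does C6 carry? One hydrogen and a dioxolane ring, a saturated ring of five atoms with two oxygens, joined to C6 through the ring carbon that stands between those oxygens. C6 is doubly bonded to S5, which bears a formal positive charge, and O2, attached to S5, bears a formal negative charge. And the other molecule? It is a terminal alkyne: C4 carries one hydrogen, and C7 carries a trifluoromethyl group. As drawn, from left to right, this step is a 1,3-dipolar cycloaddition of a sulfine (a thiocarbonyl oxide) to an alkyne.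

Which bonds change, then? Two bonds form, both between the two molecules. C6-C7 is a new bond, joining the sulfine carbon to the alkyne carbon that carries the trifluoromethyl group. O2-C4 is a new bond, joining the sulfine oxygen to the alkyne carbon that carries the hydrogen. C6-S5 drops to a single bond. C7-C4 is drawn triple on the left and double on the right. O2-S5 is drawn as a single bond on both sides.

What is new in the product, `FC(F)(F)[C:7]1=[CH:4][O:2][S:5][C@H:6]1C1OCCO1`? A ring of five atoms, made up of C6, C7, C4, O2 and S5, with its double bond between C7 and C4. C6 is now a stereocentre, bearing its hydrogen, the dioxolane ring, S5 and C7. C7 keeps the trifluoromethyl group, C4 bears its hydrogen and O2, and the formal charges on S5 and O2 are gone.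

Counted from the separated molecules: electronic energies, gas phase, geometries from B3LYP-D3(BJ)/def2-SVP throughout. The barrier of this step: 6.0 kcal/mol at B3LYP-D3(BJ)/def2-SVP; 15.0 kcal/mol at B3LYP-D3(BJ)/def2-TZVP; the move, +9.0 kcal/mol. The 511 steps of its class computed alike show +8.2 kcal/mol in the median for that change, eight of ten between +6.9 kcal/mol and +9.8 kcal/mol: this step lies inside that span. In eight of ten or more of these steps the class's median, added to the barrier at B3LYP-D3(BJ)/def2-SVP, gave the barrier at B3LYP-D3(BJ)/def2-TZVP to within 1.6 kcal/mol: on a next step of the class computed alike allow for that much. For this step too the sum came within the allowance: 14.2 kcal/mol, 0.8 kcal/mol from its barrier at B3LYP-D3(BJ)/def2-TZVP.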